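The ring of `CC(=O)[C:7]1=[CH:3][CH2:5]O[CH2:6]1` has five atoms, one of them oxygen. C5 and C6 flank that oxygen, and each carries a hydrogen that leaves: H5 on C5, H6 on C6. C3 and C7 share the ring's double bond, and the acetyl group stands on C7, which is bonded to C6. The labelled reaction is `CC(=O)[C:7]1=[CH:3][CH2:5]O[CH2:6]1>>CC(=O)[c:7]1[cH:3][cH:5]o[cH:6]1.[H][H]`. The H5-C5 and C6-H6 bonds break and H5-H6 forms. C5-C3 and C7-C6 each rise to a double bond, and C3-C7 drops to a single bond. The products are `CC(=O)c1ccoc1` and `[H][H]`.

From these structures the forecaster reasoned that the step would be one concerted, thermally allowed elimination and that no diradical would form. It reasoned that two strong carbon-hydrogen bonds would have to stretch at once. The ring oxygen was mistakenly thought to stiffen those bonds, which an adjacent ether oxygen in fact weakens. The forecaster expected the acetyl group to matter little, since it mistakenly judged that group remote from the breaking bonds, though the group stands on C7, right next to C6. For the overall balance, the forecaster reasoned that two carbon-hydrogen bonds would be traded for one hydrogen-hydrogen bond, a new pi bond and the stabilisation of the furan ring. The forecaster expected a trade close to balanced and slightly uphill, and it judged the gain from the furan ring to be slight.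

What does the climb come to? Unless something else is named, an energy here is an electronic energy at ωB97M-V/def2-TZVP on geometries from B3LYP-D3(BJ)/def2-SVP in the gas phase, and a barrier is counted from the reactant at its lowest located minimum. The calculation puts the elimination behind a 53.8 kcal/mol barrier in electronic energy above the reactant at its lowest located minimum at ωB97M-V/def2-TZVP//B3LYP-D3(BJ)/def2-SVP in the gas phase. The blind forecast of 52.0 kcal/mol for the barrier in electronic energy above the reactant at its lowest located minimum at ωB97M-V/def2-TZVP//B3LYP-D3(BJ)/def2-SVP in the gas phase lies 1.8 kcal/mol under the calculated value and counts as a hit.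

The balance between the two sides comes next, and here the computed figure is a 13.6 kcal/mol reaction energy in electronic energy between the separate, relaxed molecules of the two sides at ωB97M-V/def2-TZVP//B3LYP-D3(BJ)/def2-SVP in the gas phase. The blind forecast of 8.0 kcal/mol for the reaction energy in electronic energy between the separate, relaxed molecules of the two sides at ωB97M-V/def2-TZVP//B3LYP-D3(BJ)/def2-SVP in the gas phase lies 5.6 kcal/mol under the calculated value.

One saddle point can carry several barrier numbers, and the method applied to its structure is the first setting to vary. Keeping the structures of the saddle point and of the minima on both sides as B3LYP-D3(BJ)/def2-SVP gave them, the barrier in electronic energy above the reactant at its lowest located minimum in the gas phase is 50.9 kcal/mol at B3LYP-D3(BJ)/def2-SVP, 55.3 kcal/mol at ωB97X-D/6-311+G(d,p), 54.0 kcal/mol at ωB97X-D/def2-SVP and 53.8 kcal/mol at ωB97M-V/def2-TZVP. Counted against the method that supplied the geometries, going from B3LYP-D3(BJ)/def2-SVP to ωB97X-D/def2-SVP//B3LYP-D3(BJ)/def2-SVP, in electronic energy in the gas phase, raises the barrier, counted from the reactant at its lowest located minimum, by 3.1 kcal/mol. Likewise, going from B3LYP-D3(BJ)/def2-SVP to ωB97X-D/6-311+G(d,p)//B3LYP-D3(BJ)/def2-SVP, in electronic energy in the gas phase, raises the barrier, counted from the reactant at its lowest located minimum, by 4.4 kcal/mol.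

The medium is the last setting varied, with four continuum treatments to go through. Going from the gas phase to a conductor-like polarizable continuum model of acetonitrile at B3LYP-D3(BJ)/def2-SVP, in electronic energy, moves the barrier, counted from the reactant at its lowest located minimum, by 0.6 kcal/mol, which counts as about the same. A second model of that solvent repeats the comparison: going from the gas phase to the SMD (solvation model based on density) continuum model of acetonitrile at B3LYP-D3(BJ)/def2-SVP, in electronic energy, moves the barrier, counted from the reactant at its lowest located minimum, by 0.7 kcal/mol, which counts as about the same. Turning to the other solvent, going from the gas phase to a conductor-like polarizable continuum model of toluene at B3LYP-D3(BJ)/def2-SVP, in electronic energy, moves the barrier, counted from the reactant at its lowest located minimum, by 0.3 kcal/mol, which counts as about the same. Finally, going from the gas phase to the SMD (solvation model based on density) continuum model of toluene at B3LYP-D3(BJ)/def2-SVP, in electronic energy, moves the barrier, counted from the reactant at its lowest located minimum, by 0.5 kcal/mol, which counts as about the same.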